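`CO[C:3]1=[N:9][C@H:1](c2ccc(F)cc2)[CH2:6]1`

How high is the barrier for opening this ring, and how far does the number differ from one level of theory to another?

Start with the groups on the ring, before any energy comes in. The ring has four atoms: C3, N9, C1 and C6. C3 carries a methoxy group and a double bond to N9, C1 carries a para-fluorophenyl group and one hydrogen, and C6 is a methylene group joined to both C1 and C3. The whole step is drawn as `CO[C:3]1=[N:9][C@H:1](c2ccc(F)cc2)[CH2:6]1>>CO[C:3](/[N:9]=[CH:1]/c1ccc(F)cc1)=[CH2:6]`. Reading across the arrow, C6-C1 breaks, and the chain that remains has a methylene end on C3 and the aryl group on C1. C6-C3 rises to a double bond. N9-C1 rises to a double bond as well, and C3-N9 drops to a single bond.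

The step drawn here, read from left to right, is a four-electron ring opening of a 1-azetine.

Two questions are open now. How high is the saddle point of this step, and what does the energy of the two sides come to? The saddle point and the minima on both sides were optimised at B3LYP-D3(BJ)/def2-SVP, and each other level here is a single point on those geometries. Barriers are counted from the reactant at its lowest located minimum; unless something else is named they are given in electronic energy, in the gas phase, at B3LYP-D3(BJ)/def2-SVP.

The reference number for the step is a 28.2 kcal/mol barrier in electronic energy above the reactant at its lowest located minimum at B3LYP-D3(BJ)/def2-SVP in the gas phase. Among the single points, the calculation opens with a 28.7 kcal/mol barrier in electronic energy above the reactant at its lowest located minimum at B3LYP/6-31G(d)//B3LYP-D3(BJ)/def2-SVP in the gas phase. Next comes a 30.9 kcal/mol barrier in electronic energy above the reactant at its lowest located minimum at PBE0-D3(BJ)/def2-TZVP//B3LYP-D3(BJ)/def2-SVP in the gas phase. Then there is a 32.6 kcal/mol barrier in electronic energy above the reactant at its lowest located minimum at M06-2X/def2-TZVP//B3LYP-D3(BJ)/def2-SVP in the gas phase. The last entry is a 34.3 kcal/mol barrier in electronic energy above the reactant at its lowest located minimum at ωB97X-D/6-311+G(d,p)//B3LYP-D3(BJ)/def2-SVP in the gas phase.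

Now the two ends of the step, taken as relaxed molecules. The reference here is a reaction energy in electronic energy between the separate, relaxed molecules of the two sides at B3LYP-D3(BJ)/def2-SVP in the gas phase that comes to -6.3 kcal/mol. The single points begin with a reaction energy in electronic energy between the separate, relaxed molecules of the two sides at B3LYP/6-31G(d)//B3LYP-D3(BJ)/def2-SVP in the gas phase that comes to -5.3 kcal/mol. Next stands a reaction energy in electronic energy between the separate, relaxed molecules of the two sides at PBE0-D3(BJ)/def2-TZVP//B3LYP-D3(BJ)/def2-SVP in the gas phase that comes to -0.4 kcal/mol. Then comes a reaction energy in electronic energy between the separate, relaxed molecules of the two sides at M06-2X/def2-TZVP//B3LYP-D3(BJ)/def2-SVP in the gas phase that comes to -2.0 kcal/mol. The last entry is a reaction energy in electronic energy between the separate, relaxed molecules of the two sides at ωB97X-D/6-311+G(d,p)//B3LYP-D3(BJ)/def2-SVP in the gas phase that comes to 1.6 kcal/mol.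

How far does each barrier lie from the reference number? Take the single points in the same order. For the opening one, in electronic energy in the gas phase, the change from B3LYP-D3(BJ)/def2-SVP to B3LYP/6-31G(d)//B3LYP-D3(BJ)/def2-SVP moves the barrier, counted from the reactant at its lowest located minimum, by 0.5 kcal/mol, which counts as about the same. For the second, in electronic energy in the gas phase, the change from B3LYP-D3(BJ)/def2-SVP to PBE0-D3(BJ)/def2-TZVP//B3LYP-D3(BJ)/def2-SVP raises the barrier, counted from the reactant at its lowest located minimum, by 2.7 kcal/mol. For the third, in electronic energy in the gas phase, the change from B3LYP-D3(BJ)/def2-SVP to M06-2X/def2-TZVP//B3LYP-D3(BJ)/def2-SVP raises the barrier, counted from the reactant at its lowest located minimum, by 4.4 kcal/mol. And for the last, in electronic energy in the gas phase, the change from B3LYP-D3(BJ)/def2-SVP to ωB97X-D/6-311+G(d,p)//B3LYP-D3(BJ)/def2-SVP raises the barrier, counted from the reactant at its lowest located minimum, by 6.1 kcal/mol.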